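`COCc1ccc[c:1]([O:6][C:8](SC)=[S:3])c1`

As drawn, the ring carbon C1 of the reactant `COCc1ccc[c:1]([O:6][C:8](SC)=[S:3])c1` bears O6, a single-bonded oxygen that links the benzene ring to C8, and C8 carries S3 as a double-bonded sulfur along with a methylthio group. The product is `COCc1ccc[c:1]([S:3][C:8](SC)=[O:6])c1`. The step drawn here, read from left to right, is a 1,3 shift of an aryl group from oxygen to sulfur in O-aryl thiono compounds.

C1 is an aromatic carbon with a ring carbon on each side, both of them bearing hydrogen. One of these two neighbours is bonded to the ring carbon that bears the methoxymethyl group, a methylene carbon joined to a methoxy oxygen, and this places that group meta to C1. On the reactant side the molecule is a dithiocarbonate whose aryl group is held through oxygen, and S3 is a terminal atom with C8 as its one partner. On the product side the molecule is a dithiocarbonate whose aryl group is held through sulfur: S3 bridges C1 and C8, and O6 is the terminal atom, with C8 as its one partner. The new bond is C1-S3, and the bond that is gone is C1-O6. In the drawing, O6-C8 rises to a double bond and C8-S3 drops to a single bond.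

Electronic energies in the gas phase are used throughout; both levels are run on one set of geometries, from B3LYP-D3(BJ)/def2-SVP; by reaction energy is meant the difference between the reactant and the product, each at its lowest located minimum. This step's reaction energy is -12.5 kcal/mol at M06-2X/def2-TZVP and -13.8 kcal/mol at ωB97M-V/def2-TZVP: a shift of -1.3 kcal/mol. For this class (253 counted steps), the shift has a median of -1.2 kcal/mol, eight of ten from -1.5 kcal/mol to -1.1 kcal/mol; this step is among those counted and lies inside that span. As to a further step of the class, the class's rule gives that step's reaction energy at ωB97M-V/def2-TZVP as the one at M06-2X/def2-TZVP less 1.2 kcal/mol, with a margin of 0.3 kcal/mol, that span's farthest reach from its median; the margin tells how well the one level can stand in for the other in this class, not how accurate either is. Applied to this step, the rule turns -12.5 kcal/mol into -13.7 kcal/mol (less 1.2 kcal/mol), where ωB97M-V/def2-TZVP gives -13.8 kcal/mol, 0.1 kcal/mol away, inside the margin; if the 1.2 kcal/mol is left out, the gap comes to 1.3 kcal/mol.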